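`C=[C:8](C)[CH2:2]/[C:4](NN)=[N:9]/C`

What has to happen to the atoms before any energy is worth asking for? N9-C8 forms and C8-C2 breaks. That is all the making and breaking there is in `C=[C:8](C)[CH2:2]/[C:4](NN)=[N:9]/C>>C=[C:8](C)[N:9](C)[C:4](NN)=[CH2:2]`.

Read from the drawn structures, the reactant `C=[C:8](C)[CH2:2]/[C:4](=[N:9]/C)NN` carries the propenyl carbon C8 on the methylene carbon C2, and C2 is attached to C4, which is doubly bonded to N9. In the product `C=[C:8](C)[N:9](C)[C:4](=[CH2:2])NN` the same C8 stands on N9. C4-C2 rises to a double bond, and N9-C4 drops to a single bond. The hydrazine group on C4 and the methyl group on N9 stay where they are. So the propenyl group passes from one end of the C2, C4, N9 chain to the other end. At the saddle point the reacting atoms form a ring of four atoms: C8, C2, C4 and N9.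

A sceptic now has to know what a barrier for this step refers to. Which geometries does it rest on, which kind of energy is meant, and from which point is it counted? The convention comes before any value: energies are given in electronic energy at B3LYP-D3(BJ)/def2-SVP in the gas phase, unless something else is named, and a barrier is counted from the minimum at the reactant end of the path. The saddle point and the minima on both sides were optimised at B3LYP-D3(BJ)/def2-SVP, and each other level is a single point on those structures.

How high is the climb at the geometry's own level, and what do the other levels give for it? In the calculation, with the saddle point and the minima on both sides kept as optimised at B3LYP-D3(BJ)/def2-SVP, the barrier in electronic energy above the minimum at the reactant end of the path in the gas phase comes to 63.7 kcal/mol at B3LYP-D3(BJ)/def2-SVP, 64.1 kcal/mol at B3LYP/def2-SVP and 64.4 kcal/mol at ωB97M-V/def2-TZVP.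

What lies at the other end of the path? For the geometry's own level the calculation finds a reaction energy of 6.3 kcal/mol in electronic energy between the minima at the two ends of the path at B3LYP-D3(BJ)/def2-SVP in the gas phase. The dispersion-free single points yield a reaction energy of 7.6 kcal/mol in electronic energy between the minima at the two ends of the path at B3LYP/def2-SVP//B3LYP-D3(BJ)/def2-SVP in the gas phase. The third level returns a reaction energy of 7.8 kcal/mol in electronic energy between the minima at the two ends of the path at ωB97M-V/def2-TZVP//B3LYP-D3(BJ)/def2-SVP in the gas phase.

With the values in hand, one question remains: by how much does the barrier of this one saddle point differ from level to level? As for the dispersion term, at B3LYP-D3(BJ)/def2-SVP, in electronic energy, the D3(BJ) dispersion term moves the barrier, counted from the minimum at the reactant end of the path, by 0.4 kcal/mol, which counts as about the same. As for the remaining level, set against B3LYP-D3(BJ)/def2-SVP, ωB97M-V/def2-TZVP//B3LYP-D3(BJ)/def2-SVP moves the barrier, counted from the minimum at the reactant end of the path, by 0.7 kcal/mol, which counts as about the same, both in electronic energy in the gas phase.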